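In `[CH:3]#[N+:8][S-:7].FC(F)(F)[N:4]=[CH2:5]>>FC(F)(F)[N:4]1[CH:3]=[N:8][S:7][CH2:5]1`, the bonds to be made are C3-N4 and S7-C5, and the bonds to be cut back are C3-N8 and N4-C5. The step drawn here, read from left to right, is a 1,3-dipolar cycloaddition of a nitrile sulfide to an imine.

On the left stands the nitrile sulfide `[CH:3]#[N+:8][S-:7]`, a chain of three heavy atoms. C3 carries one hydrogen and a triple bond to N8, N8 carries the formal positive charge, and S7 at the end of the chain carries the formal negative charge. The second molecule is the imine `[CH2:5]=[N:4]C(F)(F)F`, in which N4 bears the trifluoromethyl group and C5 is a methylene end with two hydrogens. On the right stands a single molecule, `FC(F)(F)[N:4]1[CH:3]=[N:8][S:7][CH2:5]1`, with a five-membered ring. The carbon end of the chain, C3, takes the imine nitrogen N4, and the sulfur end, S7, takes the methylene carbon C5. C3-N8 drops to a double bond, and N4-C5 drops to a single bond. As drawn, the product has no formal charge on N8 or S7.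

The class is one in which two molecules become one; both reaction energies are taken between the separate, relaxed molecules of the two sides, the reactant side's energy being taken off the product side's; a single level serves throughout, B3LYP-D3(BJ)/def2-SVP in the gas phase, for geometries and harmonic frequencies too. A correction of +4.5 kcal/mol leads from this step's reaction energy of -45.9 kcal/mol in electronic energy to -41.4 kcal/mol with zero-point energy. Every vibration keeps some energy even at absolute zero, its zero-point energy; where two molecules join, part of their translation and rotation turns into new vibrations, which add to the product side's zero-point energy. Taking every class together, over 22,029 computed steps in which two molecules become one, none larger than 28 non-hydrogen atoms, the corrections have their median at +4.5 kcal/mol; +3.4 kcal/mol to +5.6 kcal/mol holds four in five; for a step whose class is not counted, that gives: electronic reaction energy plus 4.5 kcal/mol, margin 1.1 kcal/mol. That count is mostly of cycloadditions, though, and a whole class of any kind can lie outside its margin. +3.9 kcal/mol is the median correction of 69 counted steps of this one class; four in five of them lie from +3.4 kcal/mol to +4.7 kcal/mol; the step told here stands inside that range. For a further step of the class: add 3.9 kcal/mol to its electronic reaction energy to obtain the one with zero-point energy; margin 0.8 kcal/mol, that range's farthest reach from its median; both margins are on the correction between the two kinds of energy, neither on the level's own error. For this step the coarser estimate, -41.4 kcal/mol, meets the computed value to the tenth. The class's rule on this step: -45.9 kcal/mol plus 3.9 kcal/mol gives -42.0 kcal/mol, 0.6 kcal/mol from the computed -41.4 kcal/mol, inside the class's margin of 0.8 kcal/mol; of the two the rule by the count of molecules lands nearer.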